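Start with what sits on the reacting atoms, and keep the drawing of `FC(F)[C:6]1=[CH:2][CH2:9][CH:1]=[CH:10][CH2:3]1` in front of you. The ring has six carbons. Two of them, C9 and C3, are methylene carbons: C9 carries H9 and a second hydrogen, and C3 carries H3 and a second hydrogen. Neither of these two carbons bears anything but hydrogen. The one substituent on the ring is the difluoromethyl group, and it stands on C6, right next to C3. C6 is joined to C2 by a double bond, and C1 is joined to C10 by the other double bond. Go round the ring from C9 and you meet C2, C6, C3, C10 and C1, in that order, then C9 again. So C9 has C2 and C1 as neighbours, and C3 has C6 and C10.

The step drawn here, read from left to right, is a loss of dihydrogen from a cyclohexa-1,4-diene to an arene.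

What has to happen for that? Compare the two sides of the drawing. H9 leaves C9 and H3 leaves C3, so H9-C9 and C3-H3 break, and H9-H3 forms. C9-C2, C9-C1, C6-C3 and C3-C10 are single bonds as drawn, and in the arene each gains double-bond character. C6 keeps the difluoromethyl group, and C9 and C3 each keep one hydrogen. Notice that the bonds of the difluoromethyl group stand among none of the changes you have just listed. That leaves three bonds for you to watch: the two that break and the one that forms. Bond orders are Wiberg bond orders in the IAO basis and charges are IAO charges.

Now, what would you expect from the structures alone? The forecaster reasoned that the two hydrogens would leave through a single cyclic transition state. It reasoned that the energy would climb smoothly to one saddle and descend directly to the arene and dihydrogen, with no intermediate and no second stage. The forecaster argued that the height would come from two strong carbon-hydrogen bonds stretching before the bond between the hydrogens could compensate. It thought the difluoromethyl group too weak to shift that height appreciably. The forecaster reasoned that the cyclic arrangement would couple the two departures tightly, and it judged that neither carbon-hydrogen bond would break first. Both bonds should lengthen in step, and the hydrogen-hydrogen bond should form alongside them. The forecaster expected the carbon-hydrogen bonds to be partly broken at the saddle, and it concluded that the transition state should be central along the path.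

Now walk the path from its reactant end. The level is B3LYP-D3(BJ)/def2-SVP in the gas phase and the energies are given in electronic energy, unless something else is named; a barrier is counted from the minimum at the reactant end of the path.

How high is the top? The climb comes out as a barrier of 48.1 kcal/mol in electronic energy above the minimum at the reactant end of the path at B3LYP-D3(BJ)/def2-SVP in the gas phase. Beside it stands a barrier of 51.2 kcal/mol in electronic energy above the minimum at the reactant end of the path at ωB97M-V/def2-TZVP//B3LYP-D3(BJ)/def2-SVP in the gas phase. The height, then. The blind forecast of 42.0 kcal/mol for the barrier in electronic energy above the minimum at the reactant end of the path at B3LYP-D3(BJ)/def2-SVP in the gas phase came out 6.1 kcal/mol too low.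

Where on the path does the saddle lie? The transition state comes at 36% of the stretch of the path in which the bonds change. Stop there and look at the three bonds around the two departing hydrogens. 36% into the stretch of the path in which the bonds change, the electronic energy at B3LYP-D3(BJ)/def2-SVP in the gas phase stands at 48.1 kcal/mol above the minimum at the reactant end of the path; H9-H3 is 1.03 Å long (bond order 0.43), H9-C9 is 1.51 Å long (0.45), C3-H3 is 1.50 Å long (0.46). At the transition state, H9-C9 and C3-H3 are about equally far along. The blind forecast that the transition state would be central holds: judged by how far the bond changes have come, the transition state is central.

Do the two carbon-hydrogen bonds part one after the other, or side by side? For that you follow them over the whole stretch. Along the path H9-C9 and C3-H3 change together. As for the sequence, the blind forecast that the two bonds would change together along the path is left without a verdict here.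

And how many stages does the path have? The forecast that the path would run in one stage holds: along the path the bonds change in one stage.

Now go on beyond the saddle toward the far side of the stretch, and look at the same three bonds once more. 96% into the stretch of the path in which the bonds change, the electronic energy at B3LYP-D3(BJ)/def2-SVP in the gas phase stands at 24.0 kcal/mol above the minimum at the reactant end of the path; H9-H3 is 0.77 Å long (bond order 0.93), H9-C9 is 2.10 Å long (0.05), C3-H3 is 2.09 Å long (0.05). The point at 96% of that stretch is not the path's end: its energy stands 24.7 kcal/mol above the minimum at the product end of the path. The calculation gives a -0.7 kcal/mol reaction energy in electronic energy between the minima at the two ends of the path at B3LYP-D3(BJ)/def2-SVP in the gas phase. This step's reaction energy is better taken from ωB97M-V/def2-TZVP, which on the same geometries gives +2.8 kcal/mol. In electronic energy the step is therefore uphill, not downhill.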